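`CC(C)/[CH:1]=[S+:9]/[O-:8].C/[CH:3]=[CH:4]/C>>CC(C)[C@@H:1]1[S:9][O:8][C@@H:4](C)[C@@H:3]1C`

`CC(C)/[CH:1]=[S+:9]/[O-:8].C/[CH:3]=[CH:4]/c1ccco1>>CC(C)[C@@H:1]1[S:9][O:8][C@@H:4](c2ccco2)[C@@H:3]1C`

As drawn, from left to right, either reaction is a 1,3-dipolar cycloaddition of a sulfine (a thiocarbonyl oxide) to an alkene.

The single change between the two structures is the group on C4 of the alkene: a methyl group in the methyl member, a 2-furyl group in the 2-furyl member. The sulfine is identical in both members: its carbon C1 carries an isopropyl group and a hydrogen and is double-bonded to S9, which bears a formal positive charge, while the attached oxygen O8 bears a formal negative charge. The alkene has its double bond between C3 and C4, and C3 carries a methyl group and a hydrogen in both members. The 2-furyl group is a five-membered ring of four carbons and one oxygen, attached to C4 through the ring carbon next to that oxygen. Two bonds form in each reaction: C1-C3 and O8-C4. C1-S9 drops to a single bond, C3-C4 drops to a single bond, and no drawn bond breaks. The changed group sits directly on C4, an atom that gains a bond. Each product is a ring of five atoms in the sequence C1, S9, O8, C4, C3, with neutral sulfur and oxygen, an isopropyl group on C1, a methyl group on C3, and on C4 the group of its member.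

Two barriers that lie 1.0 kcal/mol or less apart count as too close to call; either member's barrier starts from the separated molecules; the geometries come from B3LYP-D3(BJ)/def2-SVP for both levels; the numbers compared are electronic energies in the gas phase. Where a member can go endo or exo, its endo transition state is the one taken; the exo paths are not compared here. Endo and exo go by the alkene's methyl group here, and not by the group that is varied.

At B3LYP-D3(BJ)/def2-SVP the barrier is 8.7 kcal/mol for the methyl member and 6.3 kcal/mol for the 2-furyl member, a gap of 2.4 kcal/mol with the 2-furyl member as the lower.

For the methyl member the barrier at ωB97M-V/def2-TZVP is 19.7 kcal/mol, for the 2-furyl member it is 18.4 kcal/mol: the two lie 1.3 kcal/mol apart, and the 2-furyl member has the lower barrier.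

From B3LYP-D3(BJ)/def2-SVP to ωB97M-V/def2-TZVP the methyl member's barrier moves by +11.0 kcal/mol and the 2-furyl member's by +12.1 kcal/mol; the 2-furyl member's barrier less the methyl member's makes a gap of -2.4 kcal/mol before the change and of -1.3 kcal/mol after, a move of 1.1 kcal/mol.

Over 436 counted pairs, made of 356 reactions of this class, the sizes of the moves have these medians: 11.6 kcal/mol for a barrier, 0.7 kcal/mol for a gap; for eight of ten gaps the move is 1.1 kcal/mol or less; the order that is called at B3LYP-D3(BJ)/def2-SVP, in 297 pairs, stands at ωB97M-V/def2-TZVP in 249, is turned round in none and is too close to call in 48; this pair is among those counted.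

If a further pair of this class is in question, the gap at ωB97M-V/def2-TZVP is estimated as the gap at B3LYP-D3(BJ)/def2-SVP, plus or minus 1.1 kcal/mol in eight cases of ten; a single barrier is another matter: its median move, 11.6 kcal/mol, is at least twice the gap's, 0.7 kcal/mol; these numbers are on the change of level alone, not on how true either level is.

Worked on this pair: a move of 1.1 kcal/mol, within the allowance of 1.1 kcal/mol; the pair's order holds: the 2-furyl member has the lower barrier at B3LYP-D3(BJ)/def2-SVP and at ωB97M-V/def2-TZVP.

How often such an estimate holds was counted on some computed cases of the class; for further cases it may hold less often.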